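At the reactant end of the path stand two partners, an amine borane and a carbonyl compound. Drawn with labels on the reacting atoms, the step is `[BH3-:8][NH3+:4].Fc1ccc([C:2](C2CC2)=[O:9])cc1>>[BH2:8][NH2:4].Fc1ccc([C@H:2](C2CC2)[OH:9])cc1`. The step drawn here, read from left to right, is a transfer of two hydrogens from an amine borane to a carbonyl group. In the amine borane, B8 and N4 are joined by a single bond and carry formal charges, negative on boron and positive on nitrogen. B8 holds three hydrogens, among them H8, and N4 holds three, among them H4. In the other partner, C2 is a carbonyl carbon: it has a double bond to O9, a three-membered carbon ring and a benzene ring with fluorine in the para position. As drawn, H8 leaves B8 and goes to C2, and H4 leaves N4 and goes to O9. So two bonds form, H4-O9 and H8-C2, and two break, H4-N4 and B8-H8. C2-O9 drops to a single bond. The two hydrogens start on neighbouring atoms, B8 and N4, and end on neighbouring atoms, C2 and O9. On the product side, C2 bears the former H8 and O9 bears the former H4 in `O[C@H](c1ccc(F)cc1)C1CC1`, while B8 and N4 remain bonded to each other in `BN`.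

The level is B3LYP-D3(BJ)/def2-SVP in the gas phase and the energies are given in electronic energy, unless something else is named; a barrier is counted from the complex of the two partners. Bond orders are Wiberg bond orders in the IAO basis. Where on the path does the transition state lie? The transition state comes at 38% of the stretch of the path in which the bonds change. Judged by how far the bond changes have come at the transition state, 40% on average (under 40% early, over 60% late), the transition state is central; the per cent of the stretch says where it lies on the way, which is another measure. There the atoms to look at are H4 and H8, each with its old and its new bond. 38% into the stretch of the path in which the bonds change, the electronic energy at B3LYP-D3(BJ)/def2-SVP in the gas phase stands at 15.5 kcal/mol above the complex of the two partners; H4-O9 is 1.32 Å long (bond order 0.33), H8-C2 is 1.39 Å long (0.41), H4-N4 is 1.18 Å long (0.56), B8-H8 is 1.37 Å long (0.51). How high is this saddle point? The calculation gives a barrier in electronic energy above the complex of the two partners at B3LYP-D3(BJ)/def2-SVP in the gas phase that comes to 15.5 kcal/mol. Beside it stands a barrier in electronic energy above the complex of the two partners at ωB97M-V/def2-TZVP//B3LYP-D3(BJ)/def2-SVP in the gas phase that comes to 18.7 kcal/mol.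

Has H4-O9 or H4-N4 come further at the transition state? At the transition state, H4-O9 and H4-N4 are about equally far along. And B8-H8 or H8-C2? B8-H8 and H8-C2 are about equally far along at the transition state. Do H4-O9 and H4-N4 change one after the other, or at once? Along the path H4-O9 and H4-N4 change together. Along the path the bonds change in one stage.

On the product side of the saddle point, H4 and H8 are again the atoms to look at. 96% into the stretch of the path in which the bonds change, the electronic energy at B3LYP-D3(BJ)/def2-SVP in the gas phase stands at 2.5 kcal/mol below the complex of the two partners; H4-O9 is 0.97 Å long (bond order 0.80), H8-C2 is 1.11 Å long (0.85), H4-N4 is 1.96 Å long (0.07), B8-H8 is 1.90 Å long (0.07). The point at 96% of that stretch is not the path's end: its energy stands 6.4 kcal/mol above the minimum at the product end of the path. The step as a whole comes with a reaction energy in electronic energy between the minima at the two ends of the path at B3LYP-D3(BJ)/def2-SVP in the gas phase that comes to -8.9 kcal/mol.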